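The bonds to be made and broken in `N[C:8](N)=[N:2]O.C[C:7](=O)[NH2:9]>>C[C:7](=O)[N:2](O)[C:8](N)(N)[NH2:9]` are these: N9-C8 forms, C7-N2 forms, C7-N9 breaks, and C8-N2 drops to a single bond. What is called its class here: steps of two public data sets, computed anew, whose bonds form, break and change in order between the same elements and in the same pattern as this one's. The molecule on the left, `N[C:8](N)=[N:2]O`, is hydroxyguanidine. Its central carbon C8 carries two amino groups and a double bond to N2, and N2 carries a hydroxyl group and no hydrogen. The partner, `C[C:7]([NH2:9])=O`, is acetamide: C7 is a carbonyl carbon bearing a methyl group, the carbonyl oxygen and the amino nitrogen N9. Neither molecule carries a formal charge, and the product `C[C:7](=O)[N:2](O)[C:8](N)(N)[NH2:9]` carries none either. The step as drawn joins two molecules into one, and no atom is lost. Four atoms take part in the bond changes, two from each molecule: C8 and N2 from hydroxyguanidine, C7 and N9 from acetamide. The two amino groups on C8, the hydroxyl group on N2, and the methyl group and carbonyl oxygen on C7 are drawn alike on both sides of the reaction. No hydrogen changes its atom, and N9 bears two hydrogens in both acetamide and the product. At the saddle point the reacting atoms form a ring of four atoms, which runs C7, N9, C8, N2. In the product, N2 bears the acetyl carbon C7, the hydroxyl group and C8, and C8 is a saturated carbon with four nitrogen neighbours: N2, N9 and the two amino groups. Gas phase, electronic energies, barriers from the separated molecules; the geometries come from B3LYP-D3(BJ)/def2-SVP. From M06-2X/def2-TZVP to ωB97M-V/def2-TZVP this step's barrier goes from 47.0 kcal/mol to 45.6 kcal/mol: by -1.4 kcal/mol. Among the 106 steps of its class computed alike the median move is -0.8 kcal/mol; between -1.7 kcal/mol and 0.0 kcal/mol lie eight of ten: this step lies inside that span. In eight of ten or more of these steps the class's median, added to the barrier at M06-2X/def2-TZVP, gave the barrier at ωB97M-V/def2-TZVP to within 0.9 kcal/mol: on a next step of the class computed alike allow for that much. This step's own sum, 46.2 kcal/mol, misses its barrier at ωB97M-V/def2-TZVP by 0.6 kcal/mol: within the allowance; without the median added the miss is 1.4 kcal/mol; this step is one of the 106 steps counted.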